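In `CC(=O)[C:8]#[N+:1][O-:4].C[C:3]#[C:2]C1CCC1>>CC(=O)[c:8]1[n:1][o:4][c:3](C)[c:2]1C1CCC1`, two bonds have to be made, C8-C2 and O4-C3; which bonds have to be broken?

As drawn, from left to right, this step is a 1,3-dipolar cycloaddition of a nitrile oxide to an alkyne.

What does each molecule on the left bring? The nitrile oxide `CC(=O)[C:8]#[N+:1][O-:4]` has an acetyl group on C8 and the chain C8, N1, O4, with a triple bond C8-N1, a formal positive charge on N1 and a formal negative charge on O4. The alkyne `C[C:3]#[C:2]C1CCC1` has a triple bond C2-C3, with a methyl group on C3 and a cyclobutyl group, a ring of four carbons, on C2.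

What stands on the right? One molecule, the isoxazole `CC(=O)[c:8]1[n:1][o:4][c:3](C)[c:2]1C1CCC1`, has a five-membered ring of C8, N1, O4, C3 and C2, and it carries no formal charges.

What is gone? The drawing shows no atom parted from its partner. C8-N1 and C2-C3 are bonds of the new ring, and neither is triple any more.

Where do the groups stand in the ring? C8 and C2 are neighbours, with the acetyl and cyclobutyl groups on adjacent ring carbons, and the methyl group is on the ring carbon bonded to O4.

All energies are electronic energies in the gas phase; reaction energies are differences between the separate, relaxed molecules of the two sides; one set of geometries, optimised at B3LYP-D3(BJ)/def2-SVP, serves both levels.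

At B3LYP-D3(BJ)/def2-SVP this step's reaction energy is -84.0 kcal/mol; at B3LYP-D3(BJ)/def2-TZVP it is -76.9 kcal/mol: the reaction energy shifts by +7.1 kcal/mol.

Among the 231 steps counted for this class, the same change of level shifts the reaction energy by +6.5 kcal/mol in the median, by +5.4 kcal/mol to +7.7 kcal/mol in eight of ten; among those counted, this step lies inside that span.

Given a further step of the class, the estimate of the reaction energy at B3LYP-D3(BJ)/def2-TZVP is the value at B3LYP-D3(BJ)/def2-SVP plus 6.5 kcal/mol; 1.2 kcal/mol is the margin (how far that span reaches from its median); the margin is on the shift between the two levels alone, not on how accurate either level is.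

Worked on this step, -84.0 kcal/mol plus 6.5 kcal/mol makes -77.5 kcal/mol, against -76.9 kcal/mol at B3LYP-D3(BJ)/def2-TZVP; the difference, 0.6 kcal/mol, is inside the margin. With the geometries unchanged, a better level, ωB97M-V/def2-TZVP, gives this step a reaction energy of -87.5 kcal/mol.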